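`COC[N:7]=[N+:2]=[N-:9].C[C:3](C1CCC1)=[CH2:1]`

The azide `COC[N:7]=[N+:2]=[N-:9]` carries a methoxymethyl group on N7, and N9 at the other end of the chain bears no substituent. The other molecule is a terminal alkene: C1 is a bare methylene, and C3 carries a methyl group and one further group, a cyclobutyl ring in `C=C(C)C1CCC1` and a propanoyl group in `C=C(C)C(=O)CC`.

What has to happen to these atoms? The two reactions as drawn are `COC[N:7]=[N+:2]=[N-:9].C[C:3](C1CCC1)=[CH2:1]>>COC[N:7]1[N:2]=[N:9][C@:3](C)(C2CCC2)[CH2:1]1` and `COC[N:7]=[N+:2]=[N-:9].CCC(=O)[C:3](C)=[CH2:1]>>CCC(=O)[C@@:3]1(C)[N:9]=[N:2][N:7](COC)[CH2:1]1`. N7-C1 forms, N9-C3 forms, and a ring of five atoms closes.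

Where does the change sit? Only the group on C3 differs. C3 gains a bond in the reaction, so the varied group stands directly on a reacting atom.

What should that change do? The forecaster reasoned that the cyclobutyl group would behave as an ordinary alkyl group and would leave the alkene unactivated toward the azide. The forecaster reasoned that the ketone carbonyl of the propanoyl group would pull electron density out of the double bond and would make C1 the electrophilic end. The forecaster expected the propanoyl member to have the lower barrier. It expected the quaternary C3 common to both members to keep the gap in bounds.

Energies are given in electronic energy at ωB97M-V/def2-TZVP//B3LYP-D3(BJ)/def2-SVP in the gas phase and a barrier is counted from the separated molecules, unless something else is named. On the two members side by side, the blind forecast that the propanoyl member would have the lower barrier holds: the barrier in electronic energy above the separated molecules at ωB97M-V/def2-TZVP//B3LYP-D3(BJ)/def2-SVP in the gas phase for the cyclobutyl member, 21.1 kcal/mol, is higher than that for the propanoyl member, 15.7 kcal/mol. The blind forecast of 3.0 kcal/mol for the gap by which the propanoyl member would lie below the other, both barriers taken in electronic energy above the separated molecules at ωB97M-V/def2-TZVP//B3LYP-D3(BJ)/def2-SVP in the gas phase, came out 2.4 kcal/mol too small. In the calculation, the barrier in electronic energy above the separated molecules at ωB97M-V/def2-TZVP//B3LYP-D3(BJ)/def2-SVP in the gas phase of the propanoyl member lies 5.4 kcal/mol below that of the cyclobutyl member.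

How do the two transition states compare, bond by bond? By bond order is meant the Wiberg bond order in the IAO basis, by charge the IAO charge, at B3LYP-D3(BJ)/def2-SVP. The varied group stands on C3, and the forming bond at that carbon is N9-C3. N9-C3 at the transition state of the cyclobutyl member, 2.22 Å, is shorter than that bond at the transition state of the propanoyl member, 2.28 Å. At the methylene end the forming bond is N7-C1. N7-C1 at the transition state of the propanoyl member, 2.05 Å, is shorter than that bond at the transition state of the cyclobutyl member, 2.17 Å.

How do the two forming bonds stand within each structure? N7-C1 at the transition state of the cyclobutyl member, 2.17 Å, is shorter than N9-C3, 2.22 Å. N7-C1 at the transition state of the propanoyl member, 2.05 Å, is shorter than N9-C3, 2.28 Å. As for the place on the path, the transition state is early in both members.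

What charge sits on the two alkene carbons? At the substituted end, the charge on C3 at the transition state of the cyclobutyl member, 0.02 e, is more positive than that at the transition state of the propanoyl member, -0.06 e. At the methylene end, the charge on C1 at the transition state of the propanoyl member, -0.21 e, is more positive than that at the transition state of the cyclobutyl member, -0.26 e.

Where does the step end? The paths close the rings of `COCN1C[C@@](C)(C2CCC2)N=N1` and `CCC(=O)[C@]1(C)CN(COC)N=N1`. The reaction energy in electronic energy between the separate, relaxed molecules of the two sides at ωB97M-V/def2-TZVP//B3LYP-D3(BJ)/def2-SVP in the gas phase for the propanoyl member, -31.4 kcal/mol, is higher than that for the cyclobutyl member, -34.8 kcal/mol.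

Does the N7-C1 distance at the transition state go along with the barrier here?

In this pair the lower barrier in electronic energy above the separated molecules at ωB97M-V/def2-TZVP//B3LYP-D3(BJ)/def2-SVP in the gas phase goes with the shorter N7-C1 distance at the transition state.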